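In the reactant `C[C:1](N)([OH:3])[CH2:9][C:8](O)=[O:4]`, C1 bears four different groups: a methyl group, an amino group, the hydroxyl group O3-H3 and the methylene carbon C9, which links it to C8, the carbon of a carboxylic acid group with O4 as its carbonyl oxygen. This one neutral molecule gives two neutral products, `C[C:1](N)=[O:3]` and `O[C:8]([OH:4])=[CH2:9]`. A hydrogen-oxygen bond forms, a carbon-carbon bond breaks, a hydrogen-oxygen bond breaks, a carbon-carbon single bond becomes a double bond, a carbon-oxygen single bond becomes a double bond and a carbon-oxygen double bond becomes a single bond: this pattern the step shares with the other members of its class, steps that start from one molecule, all from two public data sets, all recomputed alike. Of a structure only the changing bonds, and which of them have an atom in common, decide on membership; 10 non-hydrogen atoms is the largest member's size. The hydrogen H3 passes from the hydroxyl oxygen O3 to the carbonyl oxygen O4: the O3-H3 bond breaks and the O4-H3 bond forms. The C1-C9 bond, the only link between the two fragments, breaks in the same step. At the saddle point, C1, O3, H3, O4, C8 and C9 form a ring of six atoms. C1-O3 rises to a double bond, and C1 becomes the carbonyl carbon of an amide, with the methyl and amino groups as its other two substituents. C9-C8 rises to a double bond and C8-O4 drops to a single bond. C9 is then a methylene end, and C8 is the enol carbon of a diol, bearing two hydroxyl groups, one of them newly made from O4 and H3. Counted from the minimum at the reactant end of the path: electronic energies, gas phase, geometries from B3LYP-D3(BJ)/def2-SVP throughout. From B3LYP/def2-SVP to B3LYP-D3(BJ)/def2-SVP this step's barrier goes from 26.6 kcal/mol to 25.8 kcal/mol: by -0.8 kcal/mol. Its class, 36 steps computed alike, has a median of -0.5 kcal/mol for that change, with eight of ten from -0.8 kcal/mol to 0.0 kcal/mol: this step lies at the lower edge of that span. The class's median move is small, -0.5 kcal/mol, so it is the allowance that counts; what carries over to a next step computed alike is the barrier at B3LYP/def2-SVP plus the class's median, with an allowance of 0.5 kcal/mol, as an estimate of the barrier at B3LYP-D3(BJ)/def2-SVP: the sum lay that near in eight of ten or more of the steps counted. With nothing added this step's barriers at B3LYP/def2-SVP and at B3LYP-D3(BJ)/def2-SVP lie 0.8 kcal/mol apart; with the median added the sum reads 26.1 kcal/mol and misses by 0.3 kcal/mol: within the allowance. This step belongs to the 36 steps counted.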